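What could the forecaster see, and what not? In front of it lay the step as drawn, `c1ccc([N+:6](=[CH2:1])[O-:5])cc1.CC[C:8]#[C:2]C>>CC[C:8]1=[C:2](C)[CH2:1][N:6](c2ccccc2)[O:5]1`, along with the bonds that change. Every figure of the calculation lay out of its sight.

The step drawn here, read from left to right, is a 1,3-dipolar cycloaddition of a nitrone to an alkyne.

Partner A is `[CH2:1]=[N+:6]([O-:5])c1ccccc1`, which bears C1, O5 and N6, and partner B is `C[C:2]#[C:8]CC`, which bears C2 and C8.

What can anyone read from these structures? C1 is a methylene end, double-bonded to N6, and N6 also bears O5 and a phenyl ring. N6 carries the formal positive charge and O5 the formal negative one. The triple bond C2-C8 has a methyl group on C2 and an ethyl group on C8. C1-C2 and O5-C8 are the new bonds, so a five-membered ring closes from C1, N6, O5, C8 and C2. In the product C1-N6 is drawn as a single bond and C2-C8 as a double bond.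

How high should the barrier be? The forecaster reasoned that the phenyl group on N6 would stabilize partner A somewhat, and that the linear carbons of partner B would demand noticeable distortion. It reasoned that some extra energy would go into bending the partners, and it guessed a figure for the barrier from these costs. What about the two new bonds? The forecaster argued that they should form nearly in step, since partner B had no polar activation. The forecaster thought C1 should be slightly ahead of O5 as the more electrophilic end. It expected the ethyl group on C8 to slow the approach of O5 a little. It concluded that C1-C2 should be the shorter of the two at the transition state. With both bonds still extended and a strongly exothermic step, the transition state should sit in the middle of the path.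

Each of these claims needs a test, and the test starts with the shape of the path. The path has a single stage, and its saddle point has a single imaginary frequency of 374i cm-1.

What has to be known next is how long the new bonds are at that point. The optimised structure has a C1-C2 distance of 2.19 Å at the transition state. The forecast of 2.18 Å for C1-C2 came out 0.01 Å too short, which counts as a hit. The same question goes to the other new bond, and the computed structure has an O5-C8 distance of 2.22 Å. The forecast of 2.28 Å for O5-C8 came out 0.06 Å too long, which counts as a hit. For scale, the finished ring has a C1-C2 distance of 1.51 Å at the product end of the path and an O5-C8 distance of 1.37 Å.

A length leaves open how much bond is present, and that needs a measure of its own. Bond orders are Wiberg bond orders in the IAO basis and charges are IAO charges, at B3LYP-D3(BJ)/def2-SVP. In those terms the saddle point carries a C1-C2 bond order of 0.33 at the transition state and an O5-C8 bond order of 0.25. The bonds of the starting partners stand at a C1-N6 bond order of 1.37, a C2-C8 bond order of 2.45 and an N6-O5 bond order of 1.22. How much of the road to the product does this cover? C1-C2 has covered 33% of the way to its product bond order at the transition state, and O5-C8 has covered 25% of the way to its product bond order. The two forming bonds have made 29% of their change in bond order on average. The blind forecast that the transition state would be central does not hold: this is an early transition state.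

Which motion carries the system across the saddle point? Of the stretching of the two forming bonds in the imaginary mode, C1-C2 makes up 70%. Does charge pass between the partners on the way? Partner A has taken up 0.03 e of charge at the transition state, and partner B has given up 0.03 e of charge at the transition state.

That leaves the question of cost, and a cost needs a stated convention. For the energies, here the level is M06-2X/def2-TZVP//B3LYP-D3(BJ)/def2-SVP in the gas phase, energies are told in electronic energy and a barrier is measured from the separated molecules, save where something else is named. What does the whole step deliver? The calculation has a reaction energy of -50.3 kcal/mol at M06-2X/def2-TZVP//B3LYP-D3(BJ)/def2-SVP in the gas phase, in electronic energy, between the separate, relaxed molecules of the two sides. What does it take to bend the partners? The electronic distortion energy of partner A at B3LYP-D3(BJ)/def2-SVP in the gas phase, 9.4 kcal/mol, and that of partner B, 9.9 kcal/mol, are about the same. Against that distortion stands an electronic interaction energy of -12.3 kcal/mol between the two distorted partners at the transition state at B3LYP-D3(BJ)/def2-SVP in the gas phase.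

How high, then, is the climb? Two figures answer this. The first is a 6.9 kcal/mol barrier at B3LYP-D3(BJ)/def2-SVP in the gas phase, in electronic energy, above the separated molecules. The second is a 13.3 kcal/mol barrier at M06-2X/def2-TZVP//B3LYP-D3(BJ)/def2-SVP in the gas phase, in electronic energy, above the separated molecules. The blind forecast of 19.0 kcal/mol for the barrier in electronic energy above the separated molecules at M06-2X/def2-TZVP//B3LYP-D3(BJ)/def2-SVP in the gas phase came out 5.7 kcal/mol too high.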